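Look first at what sits on the reacting atoms in `C[C:1](/N=[CH:4]\[CH:7](O)[NH2:9])=[O:2]`. C1 is a carbonyl carbon: it carries a methyl group, the oxygen O2 and a nitrogen that is doubly bonded to C4. C4 is an imine carbon with one hydrogen, and its other neighbour is C7. C7 bears a hydroxyl group and the amino nitrogen N9, and H9 is one of the hydrogens on N9. The products are `[H]/[N:9]=[CH:7]\O` and `C[C:1]1([OH:2])N=[CH:4]1`.

Which bonds must change? C7-C4 breaks, and that cuts the molecule in two. N9-H9 breaks and O2-H9 forms, which moves the hydrogen from the amino group to the carbonyl oxygen. C1-C4 forms. Both carbons are already joined to the same nitrogen. A ring of three atoms closes. Count the reacting atoms round, C1, O2, H9, N9, C7, C4, and you have the ring of six atoms at the transition state.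

What would you expect from the structures alone? A forecaster who saw no numbers reasoned that the push should come from the lone pair on N9 as H9 departs and C7-C4 opens. It reasoned that the electrons of the opening bond would collect on C4, and that O2 would then be the natural place for the proton. The forecaster thought the product end costly, since a small ring with a double bond inside it would have to be made and a carbon-carbon bond given up. It therefore expected a large barrier and a transition state lying late. The forecaster argued that the hydrogen transfer and the opening of C7-C4 should come first, because they would build up charge at C4. It expected C1-C4 to close last, so that O2-H9 would change before C1-C4 and the path would run in two stages through a single transition state.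

Now walk along the path with me. Two conventions before any number: the level is B3LYP-D3(BJ)/def2-SVP in the gas phase and the energies are given in electronic energy, unless something else is named; a barrier is counted from the minimum at the reactant end of the path. Also, by bond order is meant the Wiberg bond order in the IAO basis, by charge the IAO charge.

Stop in the middle of the stretch and look at the four bonds, above all at the carbon-carbon bond that opens and at the hydrogen on the amino group: at 50% of the stretch of the path in which the bonds change the electronic energy at B3LYP-D3(BJ)/def2-SVP in the gas phase is 62.6 kcal/mol above the minimum at the reactant end of the path, with C1-C4 at 1.87 Å (bond order 0.26), O2-H9 at 1.64 Å (0.11), C7-C4 at 2.31 Å (0.44), N9-H9 at 1.03 Å (0.79).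

What about the sequence of the cleavage and the hydrogen transfer? The calculation gives that along the path O2-H9 lags behind C7-C4. On the sequence of the hydrogen's arrival and the ring closure: the blind forecast that O2-H9 would change before C1-C4 along the path has the numbers leaning against it: the bond orders in the middle of the stretch put C1-C4 ahead, though the lead is not wide enough on every measure for a firm call.

Where does the top of the climb come? Here the transition state comes at 69% of the stretch of the path in which the bonds change. On its position: the blind forecast that the transition state would be late does not hold: judged by how far the bond changes have come, the transition state is central.

How high is it? The calculation gives a barrier in electronic energy above the minimum at the reactant end of the path at B3LYP-D3(BJ)/def2-SVP in the gas phase that comes to 69.8 kcal/mol. Beside it, on the same geometries, stands a barrier in electronic energy above the minimum at the reactant end of the path at ωB97M-V/def2-TZVP//B3LYP-D3(BJ)/def2-SVP in the gas phase that comes to 73.4 kcal/mol. On the height: the blind forecast of 52.0 kcal/mol for the barrier in electronic energy above the minimum at the reactant end of the path at B3LYP-D3(BJ)/def2-SVP in the gas phase came out 17.8 kcal/mol too low.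

Next, go to the product end of the stretch and look at where H9 sits and at the distance between the two fragments: at 99% of the stretch of the path in which the bonds change the electronic energy at B3LYP-D3(BJ)/def2-SVP in the gas phase is 50.7 kcal/mol above the minimum at the reactant end of the path, with C1-C4 at 1.48 Å (bond order 0.94), O2-H9 at 1.00 Å (0.70), C7-C4 at 2.62 Å (0.02), N9-H9 at 1.60 Å (0.18).

And the shape of the path as a whole? There the blind forecast that the path would run in two stages does not hold: along the path the bonds change in one stage.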